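Two sets of groups sit on or next to the reacting atoms in `COC(=O)[C:1]#[N+:6][N-:7]C.C1C[C:3](=[O:8])C1>>COC(=O)[C:1]1=[N:6][N:7](C)[C:3]2(CCC2)[O:8]1`: a methyl ester and a methyl group on one partner, the ring methylene groups of a cyclobutanone on the other. The step drawn here, read from left to right, is a 1,3-dipolar cycloaddition of a nitrile imine to a carbonyl group.

Take the nitrile imine `COC(=O)[C:1]#[N+:6][N-:7]C` atom by atom. C1 carries the ester group through the ester's carbonyl carbon, and C1 is drawn with a triple bond to N6. N6 bears the formal plus charge and is joined by a single bond to N7, which bears the formal minus charge and a methyl group. The chain of C1, N6 and N7 thus has two ends: C1 with the ester group, N7 with the methyl group.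

The other partner is cyclobutanone, `C1C[C:3](=[O:8])C1`. C3 is its carbonyl carbon and O8 its oxygen. C3 stands in a four-membered ring of carbons, carries no hydrogen, and has a methylene group on each side.

Two bonds form. C1-O8 joins the ester-bearing end of the chain to the carbonyl oxygen, and N7-C3 joins the methyl-bearing end to the carbonyl carbon. O8-C3 drops to a single bond, and C1-N6 drops to a double bond. N7-N6 is drawn single on both sides of the arrow. At the saddle point the reacting atoms form a ring of five atoms.

The product `COC(=O)[C:1]1=[N:6][N:7](C)[C:3]2(CCC2)[O:8]1` has a new five-membered ring made of C1, N6, N7, C3 and O8, and its drawing carries no formal charges. C1 now bears the ester group and O8, N7 bears its methyl group and C3, and C3 is the one atom shared by the new ring and the four-membered ring.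

Geometries from B3LYP-D3(BJ)/def2-SVP; on them electronic energies in the gas phase, barriers from the separated molecules. 12.7 kcal/mol at M06-2X/def2-TZVP, 10.1 kcal/mol at ωB97M-V/def2-TZVP: this step's barrier moves by -2.6 kcal/mol between the two. Its class, 39 steps computed alike, has a median of -2.0 kcal/mol for that change, with eight of ten from -3.3 kcal/mol to -1.5 kcal/mol: this step lies inside that span. The barrier at M06-2X/def2-TZVP with the class's median added came within 1.3 kcal/mol of the barrier at ωB97M-V/def2-TZVP in eight of ten or more of these steps: allow for as much on a next step of the class. For this step the sum is 10.7 kcal/mol and the barrier at ωB97M-V/def2-TZVP 10.1 kcal/mol: 0.6 kcal/mol apart, within the allowance; without the median added the miss is 2.6 kcal/mol; this step is one of the 39 steps counted.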